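I start with the ring of atoms in which the bonds change, and I read it off the step as drawn: `O=[N+]([O-])/[CH:5]=[CH:8]/[CH:4]=[CH2:3].c1cc(C[CH:6]=[O:1])co1>>O=[N+]([O-])[C@H:5]1[CH:8]=[CH:4][CH2:3][C@H:6](Cc2ccoc2)[O:1]1`. At the saddle point the reacting atoms form a ring of six: C3, C4, C8, C5, O1 and C6. As drawn, from left to right, this step is a hetero-Diels-Alder reaction of a diene with a heterodienophile. I walk round that ring atom by atom. C3 is the methylene end of the chain. C5 is the other end and carries the nitro group. C6 is the aldehyde carbon, O1 is its oxygen, and a methylene links C6 to the furan ring. Two bonds form: C3-C6 and C5-O1. C6-O1 drops to a single bond. C3-C4 drops to a single bond. C8-C5 drops to a single bond. C4-C8 rises to a double bond. Those are the bonds I carry forward.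

Now the energy. I take the geometry first: the saddle point and the minima on both sides were optimised at B3LYP-D3(BJ)/def2-SVP in the gas phase. What is open? How high is the barrier there? How large is the reaction energy? What do the other two levels give on those structures? Unless something else is named, an energy here is an electronic energy at B3LYP-D3(BJ)/def2-SVP in the gas phase and a barrier is counted from the separated molecules. In the calculation the step has a barrier that comes to 21.2 kcal/mol in electronic energy above the separated molecules at B3LYP-D3(BJ)/def2-SVP in the gas phase. Between the two sides it finds a -31.0 kcal/mol reaction energy in electronic energy between the separate, relaxed molecules of the two sides at B3LYP-D3(BJ)/def2-SVP in the gas phase.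

I hold the functional and change the basis set. Computed this way, the step has a barrier that comes to 20.3 kcal/mol in electronic energy above the separated molecules at B3LYP-D3(BJ)/6-31G(d)//B3LYP-D3(BJ)/def2-SVP in the gas phase. Across the two sides stands a -30.5 kcal/mol reaction energy in electronic energy between the separate, relaxed molecules of the two sides at B3LYP-D3(BJ)/6-31G(d)//B3LYP-D3(BJ)/def2-SVP in the gas phase. Set against B3LYP-D3(BJ)/def2-SVP, B3LYP-D3(BJ)/6-31G(d)//B3LYP-D3(BJ)/def2-SVP moves the barrier, counted from the separated molecules, by 0.9 kcal/mol: the two values count as about the same; both barriers are in electronic energy in the gas phase.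

I return to the first basis set and change the functional. This calculation gives the step a barrier that comes to 24.1 kcal/mol in electronic energy above the separated molecules at ωB97X-D/def2-SVP//B3LYP-D3(BJ)/def2-SVP in the gas phase. For the two sides it gives a -37.4 kcal/mol reaction energy in electronic energy between the separate, relaxed molecules of the two sides at ωB97X-D/def2-SVP//B3LYP-D3(BJ)/def2-SVP in the gas phase. Set against B3LYP-D3(BJ)/def2-SVP, ωB97X-D/def2-SVP//B3LYP-D3(BJ)/def2-SVP raises the barrier, counted from the separated molecules, by 2.9 kcal/mol; both barriers are in electronic energy in the gas phase.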